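The question: in how many ways can the azide `COCN=[N+]=[N-]` add across one vinyl arm of the ketone `C=CC(=O)C=C`, and which orientation has the lower barrier?

Start with what the drawn structures carry. In `COC[N:3]=[N+:5]=[N-:8]` the methoxymethyl group sits on N3, N5 is the central nitrogen with the formal positive charge, and N8 is the terminal nitrogen with the formal negative charge and no substituent. In `C=CC(=O)[CH:7]=[CH2:2]` the two labelled carbons make up the reacting vinyl arm: C7 bears the carbonyl group directly, and C2 is the methylene end with no group on it. The second vinyl group is attached to the carbonyl carbon and comes through both products unchanged. N3 thus carries the one substituent of the azide, and C7 carries the one substituent of the reacting arm.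

The nitrogen ends N3 and N8 must bond to C7 and C2, and there are two ways to pair them. Along the substituted carbon at substituted nitrogen path, drawn as `COC[N:3]=[N+:5]=[N-:8].C=CC(=O)[CH:7]=[CH2:2]>>C=CC(=O)[C@H:7]1[N:3](COC)[N:5]=[N:8][CH2:2]1`, N3-C7 and N8-C2 form and give `C=CC(=O)[C@@H]1CN=NN1COC`. In that ring the two substituted atoms are direct neighbours. Along the substituted carbon at terminal nitrogen path, drawn as `COC[N:3]=[N+:5]=[N-:8].C=CC(=O)[CH:7]=[CH2:2]>>C=CC(=O)[C@@H:7]1[N:8]=[N:5][N:3](COC)[CH2:2]1`, N3-C2 and N8-C7 form and give `C=CC(=O)[C@H:7]1[CH2:2][N:3](COC)[N:5]=[N:8]1`. In that ring C2 stands between N3 and C7. On each path two new bonds form, a ring of five atoms closes, N3-N5 drops to a single bond, and the carbon-carbon double bond of the arm drops to a single bond. In both transition states the carbonyl group is s-cis, with its oxygen on the same side of its bond to C7 as the double bond between C7 and C2.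

The forecaster reasoned that the filled orbital of the azide would meet the empty orbital of the enone. The forecaster thought that this empty orbital would be largest on C2. The forecaster judged that overlap would be most effective with N3 bonding to C2. The forecaster argued that joining N3 to C7 would press the methoxymethyl and acyl groups against each other on adjacent ring atoms, and that joining N3 to C2 would keep them apart. The forecaster expected that the substituted carbon at terminal nitrogen path would have the lower barrier, and it guessed a definite size for the gap between the two.

Energies are given in electronic energy at ωB97M-V/def2-TZVP//B3LYP-D3(BJ)/def2-SVP in the gas phase and a barrier is counted from the separated molecules, unless something else is named. The blind forecast that the substituted carbon at terminal nitrogen path would have the lower barrier holds: the barrier in electronic energy above the separated molecules at ωB97M-V/def2-TZVP//B3LYP-D3(BJ)/def2-SVP in the gas phase on the substituted carbon at substituted nitrogen path, 17.0 kcal/mol, is higher than that on the substituted carbon at terminal nitrogen path, 12.7 kcal/mol. As for the size of the separation, the blind forecast of 2.0 kcal/mol for the gap by which the substituted carbon at terminal nitrogen path would lie below the other, both barriers taken in electronic energy above the separated molecules at ωB97M-V/def2-TZVP//B3LYP-D3(BJ)/def2-SVP in the gas phase, came out 2.3 kcal/mol too small.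

In the calculation, the barrier in electronic energy above the separated molecules at ωB97M-V/def2-TZVP//B3LYP-D3(BJ)/def2-SVP in the gas phase of the substituted carbon at terminal nitrogen path lies 4.3 kcal/mol below that of the substituted carbon at substituted nitrogen path. The substituted carbon at terminal nitrogen path is favoured over the substituted carbon at substituted nitrogen path, of the paths computed.

The two ring products come next. The reaction energy in electronic energy between the separate, relaxed molecules of the two sides at ωB97M-V/def2-TZVP//B3LYP-D3(BJ)/def2-SVP in the gas phase on the substituted carbon at substituted nitrogen path, -31.5 kcal/mol, and that on the substituted carbon at terminal nitrogen path, -31.9 kcal/mol, are about the same.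

What do the two transition states look like? By bond order is meant the Wiberg bond order in the IAO basis, at B3LYP-D3(BJ)/def2-SVP. The transition state is early in both paths. The two paths are about the same in the mean share of their change in bond order that the two forming bonds have made and the synchronicity, all at the transition state.

What remains to compare is where the forming bonds stand in each structure. On the path that joins N3 to C7, N3-C7 at the transition state of the substituted carbon at substituted nitrogen path, 2.19 Å, is longer than N8-C2, 1.96 Å. At the transition state of the substituted carbon at substituted nitrogen path, N8-C2 is further along than N3-C7. On the path that joins N3 to C2, N8-C7 at the transition state of the substituted carbon at terminal nitrogen path, 2.31 Å, is longer than N3-C2, 2.01 Å.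

The level of the geometries gives a second pair of barriers for the same two structures. The barrier in electronic energy above the separated molecules at B3LYP-D3(BJ)/def2-SVP in the gas phase on the substituted carbon at terminal nitrogen path, 5.9 kcal/mol, is lower than that on the substituted carbon at substituted nitrogen path, 9.7 kcal/mol.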